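`CC(=O)[C:7]#[N+:2][O-:4].CN(C)/[CH:8]=[CH:5]/C#N`

Two bonds have to be made here, C7-C8 and O4-C5, and nothing has to be broken outright. The carbon-nitrogen-oxygen unit of `CC(=O)[C:7]#[N+:2][O-:4]` carries an acetyl group on C7 and a formal negative charge on O4. Its partner is the alkene `CN(C)/[CH:8]=[CH:5]/C#N`, which bears the dimethylamino group on C8 and the cyano group on C5. As C7-C8 forms and O4-C5 forms, C7-N2 drops to a double bond and C8-C5 drops to a single bond. The product `CC(=O)[C:7]1=[N:2][O:4][C@H:5](C#N)[C@H:8]1N(C)C` holds a five-membered ring in which C7, N2, O4, C5 and C8 are linked in turn, with the amino group next to the acetyl-bearing carbon and the cyano group next to the ring oxygen.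

At the saddle point the reacting atoms form a ring of five atoms. That saddle point and the minima on both sides of it were optimised at B3LYP-D3(BJ)/def2-SVP in the gas phase; every other level named below is a single point on those structures.

For somebody who wants to use such a result, the questions are plain. How high is the barrier at the level of the optimisation? What do the other three levels say about this same saddle point? How many kilocalories lie between one answer and another? And what does each level give for the energy of the whole reaction?

A word on conventions comes before the energies: what follows is electronic energy at B3LYP-D3(BJ)/def2-SVP in the gas phase wherever nothing else is named, with each barrier counted from the separated molecules. For the climb to the saddle point, with the saddle point and the minima on both sides kept as optimised at B3LYP-D3(BJ)/def2-SVP, the barrier in electronic energy above the separated molecules in the gas phase comes to 11.3 kcal/mol at B3LYP-D3(BJ)/def2-SVP, 20.3 kcal/mol at B3LYP/def2-SVP, 17.4 kcal/mol at M06-2X/6-311+G(d,p) and 15.5 kcal/mol at M06-2X/6-31G(d).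

The reaction energies come next, in the same order of levels. The geometry's own level yields a reaction energy in electronic energy between the separate, relaxed molecules of the two sides at B3LYP-D3(BJ)/def2-SVP in the gas phase that comes to -28.2 kcal/mol. With the dispersion term left off the name, the calculation has a reaction energy in electronic energy between the separate, relaxed molecules of the two sides at B3LYP/def2-SVP//B3LYP-D3(BJ)/def2-SVP in the gas phase that comes to -19.6 kcal/mol. Then comes a reaction energy in electronic energy between the separate, relaxed molecules of the two sides at M06-2X/6-311+G(d,p)//B3LYP-D3(BJ)/def2-SVP in the gas phase that comes to -36.2 kcal/mol. The fourth entry is a reaction energy in electronic energy between the separate, relaxed molecules of the two sides at M06-2X/6-31G(d)//B3LYP-D3(BJ)/def2-SVP in the gas phase that comes to -40.6 kcal/mol.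

What remains is the distance of each single-point barrier from that of the geometry's own level. To begin, in electronic energy in the gas phase, the change from B3LYP-D3(BJ)/def2-SVP to B3LYP/def2-SVP//B3LYP-D3(BJ)/def2-SVP raises the barrier, counted from the separated molecules, by 9.0 kcal/mol. Next, in electronic energy in the gas phase, the change from B3LYP-D3(BJ)/def2-SVP to M06-2X/6-311+G(d,p)//B3LYP-D3(BJ)/def2-SVP raises the barrier, counted from the separated molecules, by 6.1 kcal/mol. Finally, in electronic energy in the gas phase, the change from B3LYP-D3(BJ)/def2-SVP to M06-2X/6-31G(d)//B3LYP-D3(BJ)/def2-SVP raises the barrier, counted from the separated molecules, by 4.2 kcal/mol.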